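The forecaster could see the drawn structures, the list of bonds that change, and the level and medium of the calculation; it could see no energy, no length and no bond order. The reaction is `C[CH2:4][CH2:2][C:1]1(N)C[C:5]1=O>>C[CH2:4][C:5](=O)C[C:1](N)=[CH2:2]`. In the reactant `C[CH2:4][CH2:2][C:1]1(N)C[C:5]1=O` a three-membered ring holds C1, the carbonyl carbon C5 and an unlabelled methylene group. C1 also carries the amino group and the propyl chain, in which C2 is bonded to C1 and C4 is bonded to C2. In the product `C[CH2:4][C:5](=O)C[C:1](N)=[CH2:2]` the small ring is gone and C4 sits on the carbonyl carbon. Between the two drawings C4-C2 breaks, C5-C1 breaks, C4-C5 forms, and C1-C2 rises to a double bond. The four reacting atoms C1, C2, C4 and C5 form a four-membered ring at the transition state.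

The forecaster pictured the step as the shift of an alkyl group to the carbonyl carbon, coupled to the opening of the small ring. It reasoned that an alkyl carbon migrates poorly because it must bridge two centres with a single orbital. The forecaster thought that two features should bring the barrier down. In the forecaster's view the carbonyl carbon of the small ring should readily accept the incoming alkyl group. It reasoned that the amino group would stabilise positive character developing on C1 as the ring bond gives way. The forecaster argued that no conjugated system assists the migration, so the cost was expected to remain large. On geometry the forecaster expected the ring bond C5-C1 to be stretched beyond its reactant length but not yet broken. The new bond C4-C5 was expected to be long and only partly made. The forecaster judged that the product should be much more stable than the reactant, which it thought would pull the saddle point somewhat toward the reactant side. Its guess for the position of the transition state was central.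

The geometry comes next. The calculation gives, in the four-membered ring, 2.12 Å for C4-C2 and 1.68 Å for C5-C1 and 2.18 Å for C4-C5 at the transition state. Among these, C5-C1 at the transition state, 1.68 Å, is shorter than C4-C5, 2.18 Å. For the electronic side a convention is needed: by bond order is meant the Wiberg bond order in the IAO basis, by charge the IAO charge, at B3LYP-D3(BJ)/def2-SVP on the data set's geometries. The saddle point shows C4-C2 with a bond order of 0.46 at the transition state, C5-C1 with a bond order of 0.57 and C4-C5 with a bond order of 0.33. The bond that becomes the enamine double bond appears as C1-C2 with a bond order of 1.17. On how far the migrating carbon's two bonds have changed: C4-C2 has made 54% of its change in bond order, and C4-C5 has made 33% of its change in bond order. For the ring bond, C5-C1 has made 40% of its change in bond order. Over the set, on average the three forming and breaking bonds stand at 42% of their change in bond order. The charges at the migrating carbon and its target are given as C4 with a charge of -0.32 e and C5 with a charge of 0.38 e.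

The question of height remains, and it needs its convention: the level is B3LYP-D3/TZVP in the gas phase and the energies are given in electronic energy, unless something else is named; a barrier is counted from the reactant as the data set optimised it on its own. Bond orders and charges are ours, at B3LYP-D3(BJ)/def2-SVP on the geometries of the RGD1 data set; the energies are that set's own, at B3LYP-D3/TZVP; the set assigned the saddle point to this reaction with a trained classifier, and it reports no path followed from it at a DFT level. The data set lists this step in the opposite direction: the side told here as the reactant is the one that it lists as the product, and the barrier told here is counted from the data set's own energies of the saddle point and of that side. The calculation gives a 76.6 kcal/mol barrier in electronic energy at B3LYP-D3/TZVP in the gas phase (above the reactant as the data set optimised it on its own). The balance between the two sides is a reaction energy in electronic energy at B3LYP-D3/TZVP in the gas phase (between the molecules of the two sides, each as the data set optimised it on its own) that comes to -33.0 kcal/mol. For the back reaction the calculation gives a reverse barrier of 109.6 kcal/mol in electronic energy at B3LYP-D3/TZVP in the gas phase (above the product as the data set optimised it on its own).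

The verdicts can now be set down item by item. On the barrier: the blind forecast of 52.0 kcal/mol for the barrier in electronic energy at B3LYP-D3/TZVP in the gas phase (above the reactant as the data set optimised it on its own) came out 24.6 kcal/mol too low. On the ring bond: the blind forecast of 2.05 Å for C5-C1 at the transition state came out 0.37 Å too long. On the new bond: the forecast of 2.25 Å for C4-C5 came out 0.07 Å too long, which counts as a hit. On the position of the saddle point: the blind forecast that the transition state would be central holds: the saddle point is central.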